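Could you walk me through this ester's step, from the structures to the barrier?

Let us begin with the groups around the reacting atoms, as drawn in `CCOC(=O)[C:5](=[CH2:4])[CH2:1][S:9][C:7]#[N:3]>>CCOC(=O)[C:5]([CH2:4][N:3]=[C:7]=[S:9])=[CH2:1]`. C5 carries the ethyl ester group. It is double-bonded to C4 and single-bonded to C1. C1 carries S9, and S9 carries the cyano group, in which C7 is triple-bonded to N3. On the right of the arrow the ester group still sits on C5, but C4 now carries N3, and the atoms N3, C7 and S9 form a cumulated chain that ends in sulfur.

In the drawing, N3-C4 forms and S9-C1 breaks. In the same step C1-C5 rises to a double bond, C5-C4 drops to a single bond, N3-C7 drops to a double bond, and C7-S9 rises to a double bond. At the transition state the reacting atoms form a ring of six atoms.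

As drawn, from left to right, this step is a [3,3]-sigmatropic rearrangement of an allylic cyanate or thiocyanate to an isocyanate or isothiocyanate.

Now, here is what one would expect from these structures, before any number. The forecaster reasoned that the electrons would shift in a single cycle through one transition state, so the path would run in one stage. The forecaster reasoned that S9-C1 would be long and weak to begin with. It expected the arriving nitrile nitrogen to be weakly nucleophilic. It expected S9-C1 to change before N3-C4. The forecaster judged that the transition state would be central overall. The forecaster reasoned that a shift of this kind would be thermally accessible but not fast. It expected the ester group on C5 to lower the barrier a little.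

Let us follow the path from the reactant end and test all of this. Here the level is B3LYP-D3(BJ)/def2-SVP in the gas phase, energies are told in electronic energy and a barrier is measured from the minimum at the reactant end of the path, save where something else is named. The bond orders are of Wiberg's kind, in the IAO basis.

Where does the transition state lie? The transition state comes at 45% of the stretch of the path in which the bonds change. Watch N3-C4 and S9-C1 here: 45% into the stretch of the path in which the bonds change, the electronic energy at B3LYP-D3(BJ)/def2-SVP in the gas phase stands at 18.6 kcal/mol above the minimum at the reactant end of the path; N3-C4 is 2.10 Å long (bond order 0.33), S9-C1 is 2.51 Å long (0.38).

The climb comes out as a 26.3 kcal/mol barrier in electronic energy above the minimum at the reactant end of the path at ωB97M-V/def2-TZVP//B3LYP-D3(BJ)/def2-SVP in the gas phase. The path's own figure is an 18.6 kcal/mol barrier in electronic energy above the minimum at the reactant end of the path at B3LYP-D3(BJ)/def2-SVP in the gas phase. The blind forecast of 27.0 kcal/mol for the barrier in electronic energy above the minimum at the reactant end of the path at B3LYP-D3(BJ)/def2-SVP in the gas phase lies 8.4 kcal/mol over the calculated value.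

Do the two bonds change together or one after the other? The blind forecast that S9-C1 would change before N3-C4 along the path has the numbers leaning its way: they put S9-C1 ahead, though not by enough on every measure for a firm call. Bond by bond, S9-C1 has made half of its change by 38% of the stretch of the path in which the bonds change, and N3-C4 has made half of its change by 55% of that stretch. S9-C1 is further along than N3-C4 at the transition state.

How far have the bond changes come at the saddle? The blind forecast that the transition state would be central holds: judged by how far the bond changes have come at the transition state, 47% on average (under 40% early, over 60% late), the transition state is central; the per cent of the stretch says where it lies on the way, which is another measure.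

Concerning the shape of the path, the blind forecast that the path would run in one stage holds: the path runs in one stage.

Stay with the same two bonds, N3-C4 and S9-C1: 100% into the stretch of the path in which the bonds change, the electronic energy at B3LYP-D3(BJ)/def2-SVP in the gas phase stands at 0.8 kcal/mol below the minimum at the reactant end of the path; N3-C4 is 1.50 Å long (bond order 0.91), S9-C1 is 3.11 Å long (0.03).

The path goes on beyond the point at 100% of that stretch: the energy there is still 10.6 kcal/mol above the minimum at the product end of the path.

The calculation finds a reaction energy that comes to -11.4 kcal/mol in electronic energy between the minima at the two ends of the path at B3LYP-D3(BJ)/def2-SVP in the gas phase. With the geometries unchanged, a better level, ωB97M-V/def2-TZVP, gives this step a reaction energy of -3.5 kcal/mol.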